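`COC[C@@H:4](C)[CH2:2][O:6][CH:3]=[O:1]>>COC[C:4](C)=[CH2:2].[O:6]=[CH:3][OH:1]`

`C[C@H:4](F)[CH2:2][O:6][CH:3]=[O:1]>>C[C:4](F)=[CH2:2].[O:6]=[CH:3][OH:1]`

Read from left to right, both reactions drawn here are of one class: each is an ester pyrolysis (syn elimination of an acid from a carboxylic or carbonic ester).

Both reactions share one reacting unit: a formate ester in which the formyl carbon C3 carries the carbonyl oxygen O1 and is joined through O6 to the methylene carbon C2, while C2 is bonded to C4, a carbon that bears H4 and a methyl group. In both the methoxymethyl member and the fluoro member, H4-O1 forms, H4-C4 breaks and C2-O6 breaks; C4-C2 rises to a double bond, O6-C3 rises to a double bond and C3-O1 drops to a single bond. The reacting atoms form a ring of six atoms at the transition state. The one group that differs stands on C4, an atom whose bond to H4 breaks: the methoxymethyl member has a methoxymethyl group there, the fluoro member a fluoro group. Both reactions give formic acid. The other product of each is an alkene with a terminal methylene at C2, and C4 keeps its methyl group and the group of its member.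

No lower barrier is named where the two lie within 1.0 kcal/mol; electronic energy and the level B3LYP-D3(BJ)/def2-SVP hold for every barrier here; either member's barrier starts from the reactant at its lowest located minimum; each structure is the one optimised in the gas phase, and the solvent model is laid on it by a single point.

In the gas phase the barrier is 50.4 kcal/mol for the methoxymethyl member and 53.8 kcal/mol for the fluoro member: the methoxymethyl member has the lower one, by 3.4 kcal/mol.

For the methoxymethyl member the barrier in a conductor-like polarizable continuum model of toluene is 49.5 kcal/mol, for the fluoro member it is 53.7 kcal/mol, a gap of 4.2 kcal/mol with the methoxymethyl member as the lower.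

The barriers move by -0.9 kcal/mol for the methoxymethyl member and by -0.1 kcal/mol for the fluoro member between the gas phase and the conductor-like model of toluene: the gap (the fluoro member's barrier less the methoxymethyl member's) goes from +3.4 kcal/mol to +4.2 kcal/mol and so moves by 0.8 kcal/mol.

Across 157 counted pairs of 169 reactions in this class, the sizes of the moves have these medians: 0.4 kcal/mol for a barrier, 0.4 kcal/mol for a gap; for eight of ten gaps the move is 0.8 kcal/mol or less; the order that is called in the gas phase, in 105 pairs, stands in the conductor-like model of toluene in 100, is turned round in none and is too close to call in 5; the count holds this pair too.

For a further pair of this class, the gap in the conductor-like model of toluene is estimated as the gap in the gas phase, plus or minus 0.8 kcal/mol in eight cases of ten; against a gap's 0.4 kcal/mol, a barrier's own median move is 0.4 kcal/mol: no more; what is counted is how the change of medium carries through a pair, not the error of the continuum model.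

For this pair the gap's move is 0.8 kcal/mol: within the 0.8 kcal/mol of eight in ten; and the order stands: the lower barrier is the methoxymethyl member's in the gas phase and in the conductor-like model of toluene.

How often such an estimate holds was counted on some computed cases of the class; for further cases it may hold less often.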